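Bonds in play in `[H]/N=C\[CH:4](C)[CH:5](O)[C-:9]=[NH2+:6]>>[H]/N=C\[CH:4](C)/[C:9]([NH2:6])=[CH:5]\O`: C4-C9 forms, C4-C5 breaks. A carbon-carbon bond forms, a carbon-carbon bond breaks, a carbon-carbon single bond becomes a double bond and a carbon-nitrogen double bond becomes a single bond: this step and the other members of its class, steps that start from one molecule, taken from a public data set and computed anew, share this pattern of bonds. Of a structure only the changing bonds, and which of them have an atom in common, decide on membership; 10 non-hydrogen atoms is the largest member's size.

Reactant first: an open chain, neutral overall but drawn with two formal charges. C9 carries the minus charge and has no hydrogen; its two neighbours are C5 and N6. N6 is a positively charged nitrogen with two hydrogens, double-bonded to C9. C5 is a saturated carbon with one hydrogen and a hydroxyl group, bonded to both C4 and C9. C4 has one hydrogen, a methyl group and an imine group attached through the imine carbon, and its fourth bond goes to C5. The imine nitrogen bears a hydrogen. The step takes C4, with its three substituents, off C5 and puts it on the neighbouring carbon C9. C9-N6 drops to a single bond, and C9-C5 rises to a double bond. At the saddle point C4, C5 and C9 form a ring of three atoms, with N6 outside it. The product is an open chain with no formal charges and a new carbon-carbon double bond: C9 now bears C4 and an amino group, C5 a hydroxyl group and a hydrogen.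

Gas phase, electronic energies, barriers from the minimum at the reactant end of the path; the geometries come from B3LYP-D3(BJ)/def2-SVP. This step's barrier reads 34.4 kcal/mol at B3LYP/def2-SVP and 33.8 kcal/mol at B3LYP-D3(BJ)/def2-SVP, a move by -0.6 kcal/mol. Its class, 137 steps computed alike, has a median of +0.2 kcal/mol for that change, with eight of ten from -0.4 kcal/mol to +0.6 kcal/mol: this step lies under the lower end of that span. A small median move, +0.2 kcal/mol: the allowance is what to mind; for a next step of this class computed alike, add the class's median to its barrier at B3LYP/def2-SVP and allow 0.6 kcal/mol either way for the barrier at B3LYP-D3(BJ)/def2-SVP: in the class itself that held for eight of ten or more of the steps. This step's own barriers, 34.4 kcal/mol at B3LYP/def2-SVP and 33.8 kcal/mol at B3LYP-D3(BJ)/def2-SVP, differ by 0.6 kcal/mol; adding the median gives 34.6 kcal/mol and leaves 0.8 kcal/mol: outside the allowance; for this one step adding the median widens the miss. This step is itself among the 137 steps counted.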